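A: The bonds to be broken and remade can all be named from the drawing: `CO[C:3]1=[CH:5][C@H:6](c2ccccc2)[S:2](=O)(=O)[CH2:1]1>>CO[C:3](/[CH:5]=[CH:6]/c1ccccc1)=[CH2:1].O=[S:2]=O`. C6-S2 breaks and C1-S2 breaks. No bond forms between atoms that start unbonded. C6-C5 rises to a double bond, C3-C1 rises to a double bond, and C5-C3 drops to a single bond.

B: Take me round the ring. Which atoms does it hold, and what hangs on them?

A: Five atoms: S2, C1, C3, C5 and C6, in that order, with C6 bonded back to S2. S2 carries two oxygens. C1 is a methylene carbon, C3 carries the methoxy group, C5 carries one hydrogen, and C6 carries one hydrogen and the phenyl group. The ring double bond is C3 to C5.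

B: And S2 is bonded to C1 and C6 as its two ring neighbours?

A: Yes, and both of those bonds are lost. S2 leaves with its two oxygens as sulfur dioxide, `O=S=O`.

B: What remains of the carbon framework?

A: An open chain of four carbons, C1, C3, C5 and C6, in the diene `[CH2:1]=[C:3](/[CH:5]=[CH:6]/c1ccccc1)OC`. C1 is now a terminal methylene group, C3 keeps the methoxy group, and C6 keeps the phenyl group.

B: C6 is a stereocentre in the ring as drawn. What becomes of it?

A: In the diene C6 is a doubly bonded carbon with one hydrogen and the phenyl group, and it is no stereocentre any more. The new double bond is drawn trans, with the phenyl group on C6 and C3 on C5 on opposite sides.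

B: All of this is one step, from the ring to the two products, over one saddle point. How high is it?

A: No structure was relaxed in a solvent: each number there rests on single points at the gas-phase geometries and is set against the gas phase; energies are electronic, at B3LYP-D3(BJ)/def2-SVP, the barrier counted from the minimum at the reactant end of the path; 0.5 kcal/mol or less counts as about the same. For this step the calculation gives a barrier of 12.9 kcal/mol in the gas phase.

B: The conductor-like model lowers the barrier by 0.3 kcal/mol in acetonitrile and lowers it by 0.1 kcal/mol in toluene: both count as about the same as in the gas phase.

A: SMD lowers the barrier by 0.2 kcal/mol in acetonitrile and lowers it by 0.3 kcal/mol in toluene: both count as about the same as in the gas phase.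

B: Which of the two continuum models is used, the conductor-like one or SMD, moves the barrier by no more than 0.5 kcal/mol for either solvent.

A: By charge is meant the IAO charge. The labelled atoms are the ring atoms C1, S2, C3, C5 and C6 as drawn: C6-S2 and C1-S2 break, C6-C5 rises to a double bond, C3-C1 rises to a double bond, and C5-C3 drops to a single bond.

B: Signs aside, the labelled atoms bear 0.52 e less charge at the transition state than at the reactant end of the path. Take 100 steps computed alike whose labelled atoms bear over 0.10 e less charge, signs aside, at the transition state: acetonitrile in the conductor-like model lowers the barrier in 31 of them, leaves it about the same in 35 and raises it in 34; this step is among the 35 with about the same barrier; in SMD acetonitrile leaves this step's barrier about the same. With the geometries unchanged, a better level, ωB97M-V/def2-TZVP, gives this step a gas-phase barrier of 25.5 kcal/mol.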